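The bonds to make and break stand in the drawn reaction, `c1c(n[n:8]cc1)N1CCN(Cc2[nH]c3ccccc3n2)CC1.C[CH2:7][Br:9]>>c1[n+:8]([CH2:7]C)nc(cc1)N1CCN(CC1)Cc1[nH]c2ccccc2n1.[Br-:9]`: N8-C7 forms and C7-Br9 breaks. N8 is a ring nitrogen in the six-membered ring of the substrate, bonded to the neighbouring ring nitrogen, and C7 is the methylene carbon of the bromoethane, bonded to Br9. In the product N8 bears a formal positive charge and Br9 stands alone as bromide.

The change drawn is a displacement of halide from an alkyl halide by a pyridine-type nitrogen.

How high is the saddle point between these two sides? To give it a height: barriers count from the separated molecules, as gas-phase electronic energy, where nothing else is named. Behind the coordinates and energies stands a neural network potential named OrbMol v2. For this step the computation shows a 21.0 kcal/mol barrier, in electronic energy, above the separated molecules. A single starting conformer stands behind the barrier.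

Does that height stay the same when the kind of energy changes? The treatment of low modes after Grimme gives each vibration an entropy between that of a harmonic oscillator and that of a free rotor, closer to the rotor the softer the vibration, while zero-point energy and enthalpy stay harmonic. For this step, free energy (298 K and 1 atm, low modes treated after Grimme) in place of electronic energy raises the barrier measured from the separated molecules by 13.8 kcal/mol. The free-energy figure comes out as a 34.8 kcal/mol barrier, in free energy, above the isolated molecules.

From where is the barrier counted: from the two molecules apart, or from the pair that they form? The second choice yields a 28.9 kcal/mol barrier, in electronic energy, above the partners' complex. Counting from the two partners' complex instead of the separated molecules adds 7.9 kcal/mol to the electronic barrier. For the other kind of energy, the second choice carries a 30.0 kcal/mol barrier, in free energy, above the complex of both partners. The potential imitates ωB97M-V in def2-TZVPD.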